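How high is the barrier when an aromatic ring turns about the bond that ties it to its neighbour? Put that question to the drawings first, and take them one at a time.

`O=C(O)c1ccc(-n2c[c:2](/C=N/Nc3ccc(F)cc3)[c:6](-[c:7]3[cH:1]cc(F)c[c:3]3[F:5])[n:4]2)cc1` Compound P is built on a pyrazole. A ring nitrogen carries a benzoic acid ring, a hydrazone chain runs out to a fluorophenyl ring, and the bond C7-C6 ties a difluorophenyl ring to the pyrazole. Of the four atoms beside the axis of compound P, C2 bears an alkene or imine carbon, N4 is bare, C3 bears a fluorine and C1 bears a hydrogen.

`COc1cc(OC)cc(-c2nc(N)[c:14]([CH2:10]N)[c:11](-[c:8]3[c:9](Cl)cc(Cl)c[cH:13]3)[n:15]2)c1` Compound Q is built on a pyrimidine that carries an amino group, an aminomethyl group and a dimethoxyphenyl ring. The bond C11-C8 ties a dichlorophenyl ring to it. Around C11-C8 of compound Q, N15 is bare, C14 bears a methylene carbon, C13 bears a hydrogen and C9 bears a chlorine.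

`COc1ccc2nc(-c3c[cH:20][c:16](-[n:18]4[c:19](-[c:17]5cc(OC)c(OC)c(OC)c5)nn[n:22]4)[c:23](OC)c3)sc2c1` Compound R is built on a tetrazole. Through N18 it joins C16 of a benzene ring that also leads to a methoxy-bearing benzothiazole, and through C19 it carries a trimethoxyphenyl ring. Next to the axis of compound R, C23 bears a methoxy group, C20 bears a hydrogen, C19 bears an aryl ring and N22 is bare.

In each the step is a rotation about the bond between two aromatic rings, by way of the flat form. As the rings swing through, the atoms beside each axis meet in pairs, and the flat form computed for each fixes the pairs. In the flat form of compound P C3 lines up with N4, and C1 with C2. In the flat form of compound Q C14 lines up with C13, and N15 with C9. In the flat form of compound R C19 lines up with C20, and N22 with C23.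

With the pairs in hand, how do the barriers rank? Now the energies enter, and a word on where they come from belongs in front of them.

Energies are electronic, for the gas phase, and a barrier counts from the starting minimum. The numbers come from OrbMol v2, a neural network potential that learned from ωB97M-V/def2-TZVPD calculations; each barrier comes from one starting conformer only. One saddle point was located for each; other ways were not computed.

Read each profile point by point: before the turn, at the saddle point, after the turn.

The calculation gives a 4.9 kcal/mol barrier for compound P. The twist about C7-C6 of compound P reads 9° at the saddle point, against about 50° before the turn and about 55° after the turn. The nearest approach on that side of compound P is F5···N4 at 2.62 Å. The two minima of compound P lie 0.2 kcal/mol apart, too little to call one the lower.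

Next comes a climb of 16.9 kcal/mol to the saddle point for compound Q. The twist about C11-C8 of compound Q goes from about 65° before the turn to 11° at the saddle point and to about 70° after the turn. H10···H13 of compound Q at 1.73 Å is the closest contact on its side at the saddle point. Start and end of compound Q differ by 0.9 kcal/mol and count as level.

The last drawing yields an 11.2 kcal/mol barrier for compound R. At the saddle point the twist about N18-C16 of compound R comes to 0°; it is about 85° before the turn and about 80° after the turn. The motion takes a turn about C19-C17 of compound R with it. At the saddle point C17···H20 of compound R is down to 2.25 Å. 0.1 kcal/mol parts the two ends of compound R, which count as level.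

Set the three answers side by side and your question is settled.

The barriers rise in the order compound P, compound R, compound Q.

They differ far from the moving part too, and the numbers hold all of it.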